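Made and broken in `CO[C:5](N)([C-:3]=[NH2+:1])[C:4](N)=O>>CO/[C:5](N)=[C:3](/[C:4](N)=O)[NH2:1]`: C3-C4 and C4-C5. A class here gathers steps in which the same bonds change; in this step a carbon-carbon bond forms, a carbon-carbon bond breaks, a carbon-carbon single bond becomes a double bond and a carbon-nitrogen double bond becomes a single bond; its fellow members are steps that start from one molecule, from a public data set, recomputed here. In the steps of one class the same bonds change and the same ones share an atom; the members have at most 9 non-hydrogen atoms. The reactant as drawn is one neutral molecule with two formal charges in it. C5 is a saturated carbon with four single bonds: to the methoxy oxygen, to an amino nitrogen, to C3 and to C4. C4 is the carbonyl carbon of an amide group; it carries the carbonyl oxygen and its own amino group, and its one link to the rest of the molecule is C4-C5. C3 carries the formal negative charge, has two neighbours, C5 and N1, and bears no hydrogen. N1 carries the formal positive charge and two hydrogens, and it is double-bonded to C3. The amide group leaves C5 and ends up on C3: C4-C5 breaks and C3-C4 forms. At the saddle point C3, C4 and C5 form a three-membered ring, with N1 outside it. C3-N1 drops to a single bond and C3-C5 rises to a double bond. In the product C5 bears the methoxy and amino groups, C3 bears the amide group and N1 as an amino group, and no formal charge remains. B3LYP-D3(BJ)/def2-SVP, gas phase, for energies, geometries and harmonic frequencies alike; in this class one molecule passes through the saddle point, and both barriers count from the minimum at the reactant end of the path. To the electronic barrier is added the change in zero-point energy, the energy that a molecule's vibrations keep even at absolute zero. In electronic energy the barrier is 21.5 kcal/mol, with zero-point energy 20.4 kcal/mol: this step's correction comes to -1.1 kcal/mol. Among 114 steps of this class the correction runs from -2.2 kcal/mol to -1.3 kcal/mol in four cases of five, with -1.7 kcal/mol as its median; the step told here lies over that range. On a further step of the class take 1.7 kcal/mol off the electronic barrier and keep a margin of 0.5 kcal/mol: that held in at least four of five counted steps. Applied here the rule yields 19.8 kcal/mol, the calculation 20.4 kcal/mol; that leaves 0.6 kcal/mol, which is outside the margin.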